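What happens when this nitrone meets this alkene, which bonds change, and how high is the barrier of that step?

Start with what stands on the reacting atoms, in the nitrone `C/[CH:7]=[N+:3](/C)[O-:1]` and the alkene `NC(=O)[CH:5]=[CH2:2]`. In the nitrone, C7 carries a methyl group and one hydrogen, and a double bond joins it to N3. N3 carries a second methyl group and the formal positive charge. Its third neighbour is O1, which carries the formal negative charge and no substituent. In the alkene, a double bond joins C5 to C2. C5 carries the amide group and one hydrogen, and C2 is a methylene end with two hydrogens. The whole reaction as drawn is `C/[CH:7]=[N+:3](/C)[O-:1].NC(=O)[CH:5]=[CH2:2]>>C[C@H:7]1[N:3](C)[O:1][C@H:5](C(N)=O)[CH2:2]1`.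

The step drawn here, read from left to right, is a 1,3-dipolar cycloaddition of a nitrone to an alkene.

Now match the ends of the two molecules. The C7-C2 bond forms between the methyl-bearing carbon of the nitrone and the methylene end of the alkene. The O1-C5 bond forms between the oxygen of the nitrone and the carbon with the amide group. Two bonds form in all, one between two carbons and one between carbon and oxygen. C7-N3 drops to a single bond, and C2-C5 drops to a single bond.

The product `C[C@@H:7]1[CH2:2][C@@H:5](C(N)=O)[O:1][N:3]1C` has a new five-membered ring of C7, N3, O1, C5 and C2. In that ring C7 bears the methyl group and one hydrogen, N3 bears its methyl group, C5 bears the amide group and one hydrogen, and C2 is a ring methylene. O1 carries no substituent, the formal charges on N3 and O1 are gone, and C7 and C5 are drawn as stereocentres.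

Geometries from B3LYP-D3(BJ)/def2-SVP; on them electronic energies in the gas phase, barriers from the separated molecules.

At M06-2X/def2-TZVP this step's barrier is 10.3 kcal/mol, at ωB97M-V/def2-TZVP 9.5 kcal/mol: a move by -0.8 kcal/mol.

Of its class 299 steps are computed alike: for them that move has a median of -0.7 kcal/mol, and eight of ten lie between -1.3 kcal/mol and -0.2 kcal/mol: this step lies inside that span.

Add the class's median to a barrier at M06-2X/def2-TZVP: in eight of ten or more of these steps the sum lay within 0.6 kcal/mol of the barrier at ωB97M-V/def2-TZVP; on a next step of the class allow for as much.

For this step too the sum came within the allowance: 9.6 kcal/mol, 0.1 kcal/mol from its barrier at ωB97M-V/def2-TZVP.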